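Student: How high is the barrier of `C[C:6]([C:5](=O)[CH3:3])=[C:9](N)N>>C[C:6](=[C:5]=O)[C:9](N)(N)[CH3:3]`, and how much does that number depend on the level of theory?

Tutor: Let us begin with the drawing and look at what sits on each carbon. C5 is a carbonyl carbon: it carries the oxygen and the methyl group C3, and it is bonded to C6. C6 has a methyl group of its own and a double bond to C9. C9 bears two amino groups.

Now put the two sides next to each other. On the right, C3 sits on C9 beside the two amino groups, and C5 has double bonds to its oxygen and to C6. So the methyl group has moved across: the C3-C9 bond forms and the C3-C5 bond breaks. In the same step C5-C6 rises to a double bond and C9-C6 drops to a single bond. At the saddle point the reacting atoms form a ring of four atoms: C3, C5, C6 and C9.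

The saddle point and the minima on both sides were optimised at B3LYP-D3(BJ)/def2-SVP, and every other level here is a single point on those geometries. Two things are open. How high is the saddle point above the reactant minimum, and where does the product minimum lie? And what do the other levels give for the same structures?

The level is B3LYP-D3(BJ)/def2-SVP in the gas phase and the energies are given in electronic energy, unless something else is named; a barrier is counted from the minimum at the reactant end of the path. The methyl shift has a barrier of 66.4 kcal/mol in electronic energy above the minimum at the reactant end of the path at B3LYP-D3(BJ)/def2-SVP in the gas phase. Reactant and product are set apart by a reaction energy of 24.4 kcal/mol in electronic energy between the minima at the two ends of the path at B3LYP-D3(BJ)/def2-SVP in the gas phase.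

Now we turn to the single points on the same structures. The methyl shift also comes with a barrier of 67.1 kcal/mol in electronic energy above the minimum at the reactant end of the path at B3LYP/def2-SVP//B3LYP-D3(BJ)/def2-SVP in the gas phase. Its two ends are set apart by a reaction energy of 24.9 kcal/mol in electronic energy between the minima at the two ends of the path at B3LYP/def2-SVP//B3LYP-D3(BJ)/def2-SVP in the gas phase. What does the dispersion term do to the barrier? At B3LYP-D3(BJ)/def2-SVP, in electronic energy, the D3(BJ) dispersion term moves the barrier, counted from the minimum at the reactant end of the path, by 0.7 kcal/mol, which counts as about the same.

Two further single points remain. Take the first of them. For the same saddle point the calculation now has a barrier of 69.3 kcal/mol in electronic energy above the minimum at the reactant end of the path at M06-2X/def2-TZVP//B3LYP-D3(BJ)/def2-SVP in the gas phase. The two ends of the step stand apart by a reaction energy of 19.7 kcal/mol in electronic energy between the minima at the two ends of the path at M06-2X/def2-TZVP//B3LYP-D3(BJ)/def2-SVP in the gas phase. How does that barrier sit against the number from the optimisation? Set against B3LYP-D3(BJ)/def2-SVP, M06-2X/def2-TZVP//B3LYP-D3(BJ)/def2-SVP raises the barrier, counted from the minimum at the reactant end of the path, by 2.9 kcal/mol, both in electronic energy in the gas phase.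

Now the second of them. Here the methyl shift comes with a barrier of 67.9 kcal/mol in electronic energy above the minimum at the reactant end of the path at ωB97M-V/def2-TZVP//B3LYP-D3(BJ)/def2-SVP in the gas phase. Reactant and product are separated by a reaction energy of 19.3 kcal/mol in electronic energy between the minima at the two ends of the path at ωB97M-V/def2-TZVP//B3LYP-D3(BJ)/def2-SVP in the gas phase. And the same question for this barrier? Set against B3LYP-D3(BJ)/def2-SVP, ωB97M-V/def2-TZVP//B3LYP-D3(BJ)/def2-SVP raises the barrier, counted from the minimum at the reactant end of the path, by 1.6 kcal/mol, both in electronic energy in the gas phase.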